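Look at what sits on the reacting atoms in `[CH:5]#[N+:4][NH-:1].c1ccc([C:8](c2ncco2)=[O:9])cc1>>c1ccc([C@@:8]2(c3ncco3)[NH:1][N:4]=[CH:5][O:9]2)cc1`. The step drawn here, read from left to right, is a 1,3-dipolar cycloaddition of a nitrile imine to a carbonyl group.

Start with the small molecule, `[CH:5]#[N+:4][NH-:1]`. What does it carry at its two ends? One hydrogen each, and nothing else: C5 stands at one end, N1 at the other, and N4 lies between them. C5 is joined to N4 by a triple bond, N4 bears the formal positive charge and N1 the formal negative charge.

Now the other molecule, `[O:9]=[C:8](c1ccccc1)c1ncco1`. Its carbonyl carbon C8 is double-bonded to O9 and bears two rings, a phenyl ring and an oxazole ring. Which atom of the oxazole ring is attached to C8? The carbon that stands between the ring nitrogen and the ring oxygen. O9 bears nothing beyond C8.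

Which end goes to which atom? Two bonds form, both between the two molecules: C5 joins O9 in the new bond C5-O9, and N1 joins C8 in the new bond N1-C8. O9-C8 drops to a single bond, and C5-N4 drops to a double bond. The phenyl and oxazole rings stand on C8 on both sides of the arrow, drawn the same.

What is new in `[CH:5]1=[N:4][NH:1][C@@:8](c2ccccc2)(c2ncco2)[O:9]1`? A ring of five atoms: O9, C5, N4, N1 and C8. C5 bears its hydrogen and a double bond to N4, N1 bears its hydrogen, and the formal charges are gone. C8 now bears four different groups, the phenyl ring, the oxazole ring, N1 and O9, and is drawn as a stereocentre of one configuration.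

Gas phase, electronic energies, barriers from the separated molecules; the geometries come from B3LYP-D3(BJ)/def2-SVP. This step's barrier reads 11.5 kcal/mol at B3LYP/def2-SVP and 4.7 kcal/mol at B3LYP-D3(BJ)/def2-SVP, a move by -6.8 kcal/mol. Of its class 35 steps are computed alike: for them that move has a median of -6.5 kcal/mol, and eight of ten lie between -8.2 kcal/mol and -4.3 kcal/mol: this step lies inside that span. For a next step of this class computed alike: add the class's median to the barrier at B3LYP/def2-SVP and allow for 2.2 kcal/mol: in eight of ten or more of these steps the sum lay that near the barrier at B3LYP-D3(BJ)/def2-SVP. For this step the sum is 5.0 kcal/mol and the barrier at B3LYP-D3(BJ)/def2-SVP 4.7 kcal/mol: 0.3 kcal/mol apart, within the allowance; without the median added the miss is 6.8 kcal/mol; this step is itself among the 35 steps counted.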